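The bonds to be made and broken stand in the labelled reaction `CC[S:8]([CH2:1][CH3:7])=[N:9]S(=O)(=O)c1cccc(Cl)c1>>[CH2:7]=[CH2:1].CC[S:8][NH:9]S(=O)(=O)c1cccc(Cl)c1`: H7-N9 forms, while H7-C7 and C1-S8 break. The step drawn here, read from left to right, is a syn elimination of a sulfilimine over five centres, the nitrogen taking the beta hydrogen, giving an alkene and a sulfenamide. The reactant, `CC[S:8]([CH2:1][CH3:7])=[N:9]S(=O)(=O)c1cccc(Cl)c1`, is a sulfilimine with two ethyl groups on its sulfur atom, S8, which is drawn with a double bond to N9. N9 carries one further substituent, a sulfonyl group, and the sulfonyl sulfur bears two oxygen atoms and a benzene ring with a chlorine atom meta to it. Of the two ethyl groups, one holds the reacting carbons: C1 is its methylene carbon, bonded to S8 and bearing two hydrogens, and C7 is its methyl carbon, which carries H7 and two further hydrogens. N9 bears no hydrogen in the reactant, and H7 is the atom it receives from C7. The step gives two molecules. C7 and C1 make up ethene, `[CH2:7]=[CH2:1]`, in which C7-C1 rises to a double bond and each carbon bears two hydrogens. The other molecule is the sulfenamide `CC[S:8][NH:9]S(=O)(=O)c1cccc(Cl)c1`: S8 now bears the remaining ethyl group and a single bond to N9, and N9 bears the former H7, S8 and the sulfonyl group. Both barriers count from the reactant at its lowest located minimum, at B3LYP-D3(BJ)/def2-SVP in the gas phase, with geometries and harmonic frequencies of that level; in this class one molecule passes through the saddle point. A barrier with zero-point energy is the electronic barrier plus the change in the energy that vibrations retain at absolute zero. The correction of -3.7 kcal/mol carries this step's electronic barrier, 23.6 kcal/mol, to the barrier with zero-point energy, 19.9 kcal/mol. Four in five corrections among 95 counted steps of this class fall between -3.9 kcal/mol and -3.5 kcal/mol; the median is -3.7 kcal/mol; the step told here lies inside that range. To estimate a further step of this class, take 3.7 kcal/mol off its electronic barrier and expect to be within 0.2 kcal/mol, as for at least four in five counted steps. On this step the rule predicts 19.9 kcal/mol, the calculation finds 19.9 kcal/mol, 0.0 kcal/mol away, inside the margin. B3LYP-D3(BJ)/def2-SVP puts this step's electronic barrier too low: on the same geometries ωB97M-V/def2-TZVP gives 35.3 kcal/mol.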